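Let us put on the board what the forecaster could see, and what not. It could see the two reactants, `C[C:8](C(N)=O)=[O:9]` and `C[CH2:2][CH3:5]`, the two products, `C[C:8]1(C(N)=O)[O:9][CH:2]1C` and `[CH4:5]`, and the bonds that change. It could see no length, no bond order and no energy from the calculation.

We read the drawings ourselves. In the reactants C2 carries H2 and the methyl carbon C5, and C8 is double-bonded to O9. In the products C2-H2 breaks and C2-C5 breaks, while C5-H2 forms and gives methane. C2-C8 forms and C2-O9 forms, so a three-membered ring of two carbons and one oxygen closes. In that ring C8-O9 drops to a single bond.

Now the forecaster's reasoning. The forecaster pictured C2 as turning carbene-like once it gives up its hydrogen and its methyl group. The forecaster thought that nothing in either reactant would help, that the alkane would offer no polarisation, and that the two bonds to be given up at C2 would be strong ones. The forecaster reasoned that six bonds would reorganise at once with no stabilising delocalisation, so the barrier should be enormous. On the energy balance it reasoned that bonds broken and bonds made should roughly cancel, so the transition state should be central. It expected the breaking at C2 to have gone a good distance there, and it expected both ring-forming contacts to be long. The forecaster argued that a carbene-like C2 would prefer the oxygen lone pairs, so it guessed the contact to O9 to be the closer of the two.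

The saddle point and the energies are the RGD1 data set's: electronic energies at B3LYP-D3/TZVP in the gas phase, each side as the set optimised it, each molecule on its own. The set assigned the saddle point to this reaction with a trained classifier and reports no path followed from it at a DFT level. Bond orders (Wiberg, IAO basis) and IAO charges are ours, at B3LYP-D3(BJ)/def2-SVP on the set's geometries.

We begin with the ring-forming carbon-carbon contact, where the optimised saddle point has C2-C8 measuring 1.95 Å at the transition state. The forecast of 2.25 Å for C2-C8 is 0.30 Å longer than the calculated value. Next to it on the board goes the contact from the same carbon to the oxygen, and here we find C2-O9 measuring 2.53 Å. For this distance, the forecast of 2.15 Å for C2-O9 is 0.38 Å shorter than the calculated value.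

The methane side of the picture shows C5-H2 measuring 1.22 Å, C2-H2 measuring 1.29 Å and C2-C5 measuring 1.88 Å. In terms of bond orders, the bond order of C2-O9 at the transition state, 0.16, is smaller than that of C2-C8, 0.49. The carbonyl bond appears as C8-O9 with a bond order of 1.47 at the transition state.

How far has each bond come? For the two ring bonds, C2-C8 stands at 51% of its change in bond order, and C2-O9 stands at 17% of its change in bond order. For the three bonds around the leaving methane, C5-H2 stands at 49% of its change in bond order, C2-H2 stands at 60% of its change in bond order, and C2-C5 stands at 48% of its change in bond order. Over the whole set, the several forming and breaking bonds have made 45% of their change in bond order on average, and we note a synchronicity of 0.84 at the transition state. As to where the saddle point stands between the two sides, the blind forecast that the transition state would be central holds: the saddle point is central.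

That leaves the energies. Between the two sides we have a reaction energy that comes to 18.4 kcal/mol. At this level, for the separate molecules, the reaction is more uphill than the rough balance that the forecaster expected. For the way back the data give a reverse barrier of 78.5 kcal/mol above the separate products. In the forward direction we write down a barrier above the separate reactants that comes to 96.8 kcal/mol. On that height, the blind forecast of 92.0 kcal/mol for the barrier lies 4.8 kcal/mol under the calculated value.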